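`O=[CH:8][NH:1]/[N:6]=[CH:7]/O`

Notes to self on this formyl shift. As drawn, N1 carries the formyl group, whose carbon is C8, and one hydrogen. Its other neighbour is N6, and N6 has a double bond to C7. C7 bears a hydroxyl group and one hydrogen. The reaction is `O=[CH:8][NH:1]/[N:6]=[CH:7]/O>>[H]/[N:1]=[N:6]\[CH:7](O)[CH:8]=O`. So C8 moves from nitrogen to carbon: N1-C8 breaks and C7-C8 forms. On the drawn structures, N1-N6 rises to a double bond and C7-N6 drops to a single bond. The reacting atoms form a ring of four atoms at the transition state.

From the structures alone, what would one expect? The forecaster pictured C8 bridging N1 and C7 with the formyl fragment partly detached, and it argued that such a passage would be costly. The forecaster reasoned that the formyl group on N1 would be amide-like and that the product would give up this conjugation, so the step should be uphill. An uphill step should have a transition state that resembles the product, so the saddle should sit late. The forecaster expected N1-C8 to stretch before C7-C8 closed: the formyl group would loosen and then be delivered to C7. The forecaster expected no plateau and no second event behind the saddle, only one concerted migration.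

Now the calculation, and the conventions for these notes: unless something else is named, an energy here is an electronic energy at B3LYP-D3(BJ)/def2-SVP in the gas phase, and a barrier is counted from the minimum at the reactant end of the path. By bond order is meant the Wiberg bond order in the IAO basis, by charge the IAO charge.

The two bonds to watch are C7-C8 and N1-C8: at 51% of the stretch of the path in which the bonds change the electronic energy at B3LYP-D3(BJ)/def2-SVP in the gas phase is 91.3 kcal/mol above the minimum at the reactant end of the path, with C7-C8 at 2.24 Å (bond order 0.23), N1-C8 at 2.09 Å (0.42).

Where does the transition state lie? The transition state comes at 53% of the stretch of the path in which the bonds change. The blind forecast that the transition state would be late does not hold: judged by how far the bond changes have come, the transition state is central.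

How high is the saddle? The climb comes out as a barrier of 92.2 kcal/mol in electronic energy above the minimum at the reactant end of the path at B3LYP-D3(BJ)/def2-SVP in the gas phase. Right beside it stands a barrier of 91.3 kcal/mol in electronic energy above the minimum at the reactant end of the path at ωB97M-V/def2-TZVP//B3LYP-D3(BJ)/def2-SVP in the gas phase. The blind forecast of 48.0 kcal/mol for the barrier in electronic energy above the minimum at the reactant end of the path at B3LYP-D3(BJ)/def2-SVP in the gas phase came out 44.2 kcal/mol too low.

Do C7-C8 and N1-C8 change together or one after the other? The blind forecast that N1-C8 would change before C7-C8 along the path holds: along the path C7-C8 lags behind N1-C8. In numbers, N1-C8 is half changed at 43% of the stretch of the path in which the bonds change, and C7-C8 is half changed at 67% of that stretch.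

As for the shape of the whole profile, the blind forecast that the path would run in one stage holds: the path runs in one stage.

Back to C7-C8 and N1-C8 on the other side of the saddle: at 99% of the stretch of the path in which the bonds change the electronic energy at B3LYP-D3(BJ)/def2-SVP in the gas phase is 47.4 kcal/mol above the minimum at the reactant end of the path, with C7-C8 at 1.62 Å (bond order 0.87), N1-C8 at 2.61 Å (0.04).

The point at 99% of that stretch is not the path's end: its energy stands 14.2 kcal/mol above the minimum at the product end of the path. The calculation finds a 33.2 kcal/mol reaction energy in electronic energy between the minima at the two ends of the path at B3LYP-D3(BJ)/def2-SVP in the gas phase.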